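`O=[c:7]1[o:5][c:2](-c2ccc(Br)cc2)[n:6][n:8]1C1CC1`

The ring of the reactant has five members: two carbons, two nitrogens and one oxygen. C2 carries a phenyl ring with a bromine at its para position, and it is bonded to O5 and N6 within the ring. N8 carries a cyclopropyl group, and its ring neighbours are N6 and C7. C7 carries the exocyclic carbonyl oxygen and is also bonded to O5.

Written out with its labels, the step runs `O=[c:7]1[o:5][c:2](-c2ccc(Br)cc2)[n:6][n:8]1C1CC1>>O=[C:7]=[O:5].Brc1ccc([C:2]#[N+:6][N-:8]C2CC2)cc1`.

The step drawn here, read from left to right, is a loss of carbon dioxide from a 1,3,4-oxadiazol-2(3H)-one to a nitrile imine.

Which bonds must change as drawn? C2-O5 breaks, and N8-C7 breaks. These are the two ring bonds that tie C7 and O5 to the rest of the molecule. C7-O5 rises to a double bond, and this unit leaves with the carbonyl oxygen as carbon dioxide. C2-N6 rises to a triple bond. The bromophenyl ring stays on C2 and the cyclopropyl group stays on N8.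

The drawing leaves the energies open. How high is the saddle point between the two sides?

From here on, energies are given in electronic energy at ωB97M-V/def2-TZVP//B3LYP-D3(BJ)/def2-SVP in the gas phase and a barrier is counted from the reactant at its lowest located minimum, unless something else is named. The saddle point of this step has a barrier of 62.0 kcal/mol at ωB97M-V/def2-TZVP//B3LYP-D3(BJ)/def2-SVP in the gas phase, in electronic energy, above the reactant at its lowest located minimum.

Does that height depend on the level of theory when the structures stay fixed?

Level after level on the same structures (the saddle point and the minima on both sides, from B3LYP-D3(BJ)/def2-SVP), the barrier in electronic energy above the reactant at its lowest located minimum in the gas phase reads 55.5 kcal/mol at B3LYP-D3(BJ)/def2-SVP, 56.2 kcal/mol at B3LYP/6-31G(d), 61.7 kcal/mol at PBE0-D3(BJ)/def2-SVP, 63.1 kcal/mol at ωB97X-D/def2-SVP and 62.0 kcal/mol at ωB97M-V/def2-TZVP.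

How does each of the other levels compare with the one that produced the geometries? Take the smaller basis set with the same functional as the opening comparison.

Set against B3LYP-D3(BJ)/def2-SVP, B3LYP/6-31G(d)//B3LYP-D3(BJ)/def2-SVP moves the barrier, counted from the reactant at its lowest located minimum, by 0.7 kcal/mol: the two values count as about the same (this shift includes the effect of dropping the dispersion correction); both barriers are in electronic energy in the gas phase.

What does a different functional do to the same saddle point?

Set against B3LYP-D3(BJ)/def2-SVP, PBE0-D3(BJ)/def2-SVP//B3LYP-D3(BJ)/def2-SVP raises the barrier, counted from the reactant at its lowest located minimum, by 6.2 kcal/mol; both barriers are in electronic energy in the gas phase.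

And the remaining comparison of this kind?

Set against B3LYP-D3(BJ)/def2-SVP, ωB97X-D/def2-SVP//B3LYP-D3(BJ)/def2-SVP raises the barrier, counted from the reactant at its lowest located minimum, by 7.6 kcal/mol; both barriers are in electronic energy in the gas phase.

Where does the loss of carbon dioxide leave the system, once the nitrile imine and carbon dioxide stand on the product side?

The step has a reaction energy of 41.4 kcal/mol at B3LYP-D3(BJ)/def2-SVP in the gas phase, in electronic energy, between the minima at the two ends of the path.

The path also has a reaction energy of 47.5 kcal/mol at ωB97M-V/def2-TZVP//B3LYP-D3(BJ)/def2-SVP in the gas phase, in electronic energy, between the minima at the two ends of the path.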